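What happens to the atoms in this step, and what does its barrier come to?

Start with what sits on the reacting atoms in `C=C[CH2:1][C:8](=[C:3]=N)[NH2:6]>>[H]/N=[C:3](\[C-:8]=[NH2+:6])[CH2:1]C=C`. In the reactant `C=C[CH2:1][C:8]([NH2:6])=[C:3]=N`, C8 bears three things: an amino group through N6, an allyl group through its methylene end C1, and a double bond to C3. C3 has a second double bond, to a nitrogen that carries one hydrogen, so C8, C3 and that nitrogen make a cumulated chain. C1 carries two hydrogens and the vinyl end of the allyl group. The reactant is drawn with formal charges nowhere.

What is called its class here: steps of two public data sets, computed anew, whose bonds form, break and change in order between the same elements and in the same pattern as this one's.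

Now read across the arrow. The allyl group leaves C8 and lands on the neighbouring carbon: C1-C8 breaks and C1-C3 forms, in the same step. The allyl group stays whole, and its vinyl end is untouched. C8-C3 drops to a single bond, and C8-N6 rises to a double bond. Every hydrogen stays on its atom, and the double bond from C3 to its nitrogen stands on both sides of the arrow, so reactant and product are isomers. In the product `[H]/N=[C:3](\[C-:8]=[NH2+:6])[CH2:1]C=C`, C3 now bears the allyl group, and C8 has two neighbours, C3 and N6. C8 carries a formal negative charge and N6, still with its two hydrogens, a formal positive charge. At the saddle point C1, C3 and C8 form a three-membered ring, and N6 lies outside it.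

The geometries come from B3LYP-D3(BJ)/def2-SVP; the barriers, electronic energies in the gas phase, count from the minimum at the reactant end of the path. Between B3LYP/def2-SVP and B3LYP-D3(BJ)/def2-SVP this step's barrier moves by -0.5 kcal/mol: from 46.8 kcal/mol to 46.3 kcal/mol. Its class, 116 steps computed alike, has a median of -0.1 kcal/mol for that change, with eight of ten from -0.6 kcal/mol to +0.3 kcal/mol: this step lies inside that span. A small median move, -0.1 kcal/mol: what counts on a next step of this class computed alike is the allowance, 0.5 kcal/mol around the barrier at B3LYP/def2-SVP with the median added: it held in eight of ten or more of these steps. This step's own sum, 46.7 kcal/mol, misses its barrier at B3LYP-D3(BJ)/def2-SVP by 0.4 kcal/mol: within the allowance; with nothing added the two barriers lie 0.5 kcal/mol apart; this step is one of the 116 steps counted.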